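The bonds to be made and broken carry their atom labels in the reaction as drawn: `CO[CH:8]=[C:9]=O.C[C:7](C)=[C:3]=O>>CO[C@@H:8]1[C:9](=O)[C:7](C)(C)[C:3]1=O`.

As drawn, from left to right, this step is a [2+2] cycloaddition of two ketenes to a cyclobutane-1,3-dione.

C8-C3 and C9-C7 are the two bonds to make. Nothing has to be broken outright: C8-C9 drops to a single bond, C7-C3 drops to a single bond, and no atom leaves either molecule. Each partner is a ketene, a chain of carbon, carbon and oxygen joined by two double bonds. In methoxyketene the end carbon C8 carries a methoxy group and one hydrogen, and C9 is the middle carbon, double-bonded to C8 and to its oxygen. In dimethylketene the end carbon C7 carries two methyl groups, and C3 is the middle carbon, double-bonded to C7 and to its oxygen. The pairing is crossed: the end carbon of each molecule bonds to the middle carbon of the other, C8 to C3 and C7 to C9. The two carbon-oxygen double bonds take no part in the bond making, and each stays on its carbon as drawn. The product holds one new four-membered carbon ring, with C8, C9, C7 and C3 in that order around it, so the two ketone carbons C9 and C3 alternate with C8 and C7. C8 now bears the methoxy group, its hydrogen and two ring bonds, and despite the mark in the drawing it is not a stereocentre, as its two ring branches differ only in their labels. C7 bears its two methyl groups and two ring bonds.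

Gas phase, electronic energies, barriers from the separated molecules; the geometries come from B3LYP-D3(BJ)/def2-SVP. This step's barrier reads 12.9 kcal/mol at B3LYP-D3(BJ)/def2-SVP and 16.1 kcal/mol at B3LYP-D3(BJ)/def2-TZVP, a move by +3.2 kcal/mol. That move has a median of +3.0 kcal/mol in its class (99 steps computed alike) and runs from +1.7 kcal/mol to +4.0 kcal/mol in eight of ten: this step lies inside that span. For a next step of this class computed alike: add the class's median to the barrier at B3LYP-D3(BJ)/def2-SVP and allow for 1.3 kcal/mol: in eight of ten or more of these steps the sum lay that near the barrier at B3LYP-D3(BJ)/def2-TZVP. For this step the sum is 15.9 kcal/mol and the barrier at B3LYP-D3(BJ)/def2-TZVP 16.1 kcal/mol: 0.2 kcal/mol apart, within the allowance; taken as it is, the barrier at B3LYP-D3(BJ)/def2-SVP misses that at B3LYP-D3(BJ)/def2-TZVP by 3.2 kcal/mol; this step is itself among the 99 steps counted.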